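`N[C:2](=O)[C:4]#[N:9]`

Before any energy is quoted, it pays to ask what actually moves. At the saddle point the reacting atoms C2, C4 and N9 form a ring of three atoms, and every change of this step happens inside it. The reactant `N[C:2](=O)[C:4]#[N:9]` carries a cyano group on the carbonyl carbon C2, joined through C4. The product `N[C:2](=O)[N+:9]#[C-:4]` carries the same two atoms turned round, joined through N9, with a formal positive charge on N9 and a formal negative charge on C4. Read from the drawings, C2-C4 breaks and C2-N9 forms. The amino group and the carbonyl oxygen stay on C2 throughout. The whole step is `N[C:2](=O)[C:4]#[N:9]>>N[C:2](=O)[N+:9]#[C-:4]`.

What has to be fixed before a barrier means anything? The convention: barriers are counted from the minimum at the reactant end of the path; unless something else is named they are given in electronic energy, in the gas phase, at B3LYP-D3(BJ)/def2-SVP. The saddle point and the minima on both sides were optimised there, and every other level named below is a single point on those structures.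

How high is the climb at the geometry's own level? The calculation finds a barrier in electronic energy above the minimum at the reactant end of the path at B3LYP-D3(BJ)/def2-SVP in the gas phase that comes to 47.4 kcal/mol. And where does the product end lie? The same structures yield a 12.8 kcal/mol reaction energy in electronic energy between the minima at the two ends of the path at B3LYP-D3(BJ)/def2-SVP in the gas phase.

The sceptic's question comes next: how far does the number depend on the level that is named beside it? Start with the level whose name differs only by the missing correction term. It returns a barrier in electronic energy above the minimum at the reactant end of the path at B3LYP/def2-SVP//B3LYP-D3(BJ)/def2-SVP in the gas phase that comes to 47.7 kcal/mol. As for the shift, in electronic energy in the gas phase, the change from B3LYP-D3(BJ)/def2-SVP to B3LYP/def2-SVP//B3LYP-D3(BJ)/def2-SVP moves the barrier, counted from the minimum at the reactant end of the path, by 0.2 kcal/mol, which counts as about the same. For the two ends of the path this level has a 13.0 kcal/mol reaction energy in electronic energy between the minima at the two ends of the path at B3LYP/def2-SVP//B3LYP-D3(BJ)/def2-SVP in the gas phase.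

What does a level with another name in both of its parts say? The single points here come out with a barrier in electronic energy above the minimum at the reactant end of the path at M06-2X/def2-TZVP//B3LYP-D3(BJ)/def2-SVP in the gas phase that comes to 43.2 kcal/mol. Set against the starting level, in electronic energy in the gas phase, the change from B3LYP-D3(BJ)/def2-SVP to M06-2X/def2-TZVP//B3LYP-D3(BJ)/def2-SVP lowers the barrier, counted from the minimum at the reactant end of the path, by 4.2 kcal/mol. Between reactant and product stands a 12.1 kcal/mol reaction energy in electronic energy between the minima at the two ends of the path at M06-2X/def2-TZVP//B3LYP-D3(BJ)/def2-SVP in the gas phase.

One level remains. Computed on the same structures, it has a barrier in electronic energy above the minimum at the reactant end of the path at ωB97M-V/def2-TZVP//B3LYP-D3(BJ)/def2-SVP in the gas phase that comes to 42.6 kcal/mol. The product end is reached with a 12.4 kcal/mol reaction energy in electronic energy between the minima at the two ends of the path at ωB97M-V/def2-TZVP//B3LYP-D3(BJ)/def2-SVP in the gas phase. How large is the shift this time, and which way does it go? Here, in electronic energy in the gas phase, the change from B3LYP-D3(BJ)/def2-SVP to ωB97M-V/def2-TZVP//B3LYP-D3(BJ)/def2-SVP lowers the barrier, counted from the minimum at the reactant end of the path, by 4.9 kcal/mol.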